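What barrier and what reaction energy does each level of theory assign to the reaction `CO[Si:5]C.CC(C)[SiH:3](C)C>>CO[Si@H:5](C)[Si:3](C)(C)C(C)C`, and how far do the barriers differ from level to level?

Two bonds have to form, Si5-Si3 and Si5-H3, and one has to break, Si3-H3. On the left, Si5 carries two substituents, a methoxy group and a methyl group, while Si3 carries an isopropyl group, two methyl groups and H3. On the right, Si5 has four substituents: the methoxy group, the methyl group, the former H3 and Si3. H3 has therefore moved from Si3 to Si5, and the two silicon atoms are now joined.

The step drawn here, read from left to right, is an insertion of a silylene into the Si-H bond of a hydrosilane.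

The saddle point and the minima on both sides were optimised at B3LYP-D3(BJ)/def2-SVP, and every other level here is a single point on those geometries. How high is the saddle point at the geometry's own level? What do the other levels give for the same structures, and how far do their numbers lie from the first one?

Unless something else is named, barriers are counted from the separated molecules and given in electronic energy, in the gas phase, at B3LYP-D3(BJ)/def2-SVP. For the geometry's own level, the calculation gives a barrier of 5.5 kcal/mol at B3LYP-D3(BJ)/def2-SVP in the gas phase, in electronic energy, above the separated molecules. The single points open with a barrier of 13.4 kcal/mol at B3LYP/def2-SVP//B3LYP-D3(BJ)/def2-SVP in the gas phase, in electronic energy, above the separated molecules. Next comes a barrier of 6.3 kcal/mol at M06-2X/6-31G(d)//B3LYP-D3(BJ)/def2-SVP in the gas phase, in electronic energy, above the separated molecules. A second basis set then brings a barrier of 7.2 kcal/mol at M06-2X/6-311+G(d,p)//B3LYP-D3(BJ)/def2-SVP in the gas phase, in electronic energy, above the separated molecules. The remaining level supplies a barrier of 5.4 kcal/mol at ωB97X-D/def2-TZVP//B3LYP-D3(BJ)/def2-SVP in the gas phase, in electronic energy, above the separated molecules.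

Now the reaction energies, in the same order of levels. For the step as a whole, the geometry's own level has a -41.5 kcal/mol reaction energy at B3LYP-D3(BJ)/def2-SVP in the gas phase, in electronic energy, between the separate, relaxed molecules of the two sides. The first single point gives a -33.7 kcal/mol reaction energy at B3LYP/def2-SVP//B3LYP-D3(BJ)/def2-SVP in the gas phase, in electronic energy, between the separate, relaxed molecules of the two sides. Next stands a -40.1 kcal/mol reaction energy at M06-2X/6-31G(d)//B3LYP-D3(BJ)/def2-SVP in the gas phase, in electronic energy, between the separate, relaxed molecules of the two sides. The second basis set brings a -38.8 kcal/mol reaction energy at M06-2X/6-311+G(d,p)//B3LYP-D3(BJ)/def2-SVP in the gas phase, in electronic energy, between the separate, relaxed molecules of the two sides. The remaining level closes the series with a -41.7 kcal/mol reaction energy at ωB97X-D/def2-TZVP//B3LYP-D3(BJ)/def2-SVP in the gas phase, in electronic energy, between the separate, relaxed molecules of the two sides.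

That leaves the barriers set against the geometry's own level, taken in the same order. To begin with, from B3LYP-D3(BJ)/def2-SVP to B3LYP/def2-SVP//B3LYP-D3(BJ)/def2-SVP the barrier, counted from the separated molecules, rises by 7.9 kcal/mol; both barriers are in electronic energy in the gas phase. Next, from B3LYP-D3(BJ)/def2-SVP to M06-2X/6-31G(d)//B3LYP-D3(BJ)/def2-SVP the barrier, counted from the separated molecules, moves by 0.8 kcal/mol: the two values count as about the same; both barriers are in electronic energy in the gas phase. With the second basis set, from B3LYP-D3(BJ)/def2-SVP to M06-2X/6-311+G(d,p)//B3LYP-D3(BJ)/def2-SVP the barrier, counted from the separated molecules, rises by 1.7 kcal/mol; both barriers are in electronic energy in the gas phase. Finally, from B3LYP-D3(BJ)/def2-SVP to ωB97X-D/def2-TZVP//B3LYP-D3(BJ)/def2-SVP the barrier, counted from the separated molecules, moves by 0.1 kcal/mol: the two values count as about the same; both barriers are in electronic energy in the gas phase.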